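Bonds to make and break, read off `C/[CH:6]=[CH:3]/C(=[OH+])/[CH:8]=[CH:2]/F>>C[C@H:6]1[CH+:3]C(O)=[CH:8][C@@H:2]1F`: C6-C2 forms, C6-C3 drops to a single bond, C8-C2 drops to a single bond, and no bond breaks outright as drawn.

The step drawn here, read from left to right, is a Nazarov cyclisation.

The reactant is one open chain of six carbons carrying a single positive charge. At the centre of the chain stands the carbon that bears oxygen, drawn with a double bond to a protonated oxygen, so the formal charge sits on that oxygen. This central carbon has two arms. On one side it holds C3, which carries one hydrogen and is double-bonded to C6; C6 carries one hydrogen and a methyl group. On the other side it holds C8, which also carries one hydrogen and is double-bonded to C2; C2 carries one hydrogen and the fluorine. Both carbon-carbon double bonds are drawn trans. The two chain ends that have to meet are therefore C6, the methyl end, and C2, the fluorine end.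

What is new in the product `C[C@H:6]1[CH+:3]C(O)=[CH:8][C@@H:2]1F` is a five-membered carbon ring, closed by C6-C2, with the methyl group and the fluorine as its substituents. C6 and C2 are now stereocentres, each drawn with a defined configuration and each still holding its hydrogen. The oxygen is a neutral hydroxyl group on a ring carbon that now has a double bond to C8, and the formal positive charge stands on C3.

Both barriers count from the reactant at its lowest located minimum, at B3LYP-D3(BJ)/def2-SVP in the gas phase, with geometries and harmonic frequencies of that level; in this class one molecule passes through the saddle point.

The energy that vibrations keep at absolute zero, the zero-point energy, differs between starting point and saddle point: that difference is added.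

The barrier goes from 27.0 kcal/mol in electronic energy to 26.3 kcal/mol with zero-point energy: by -0.7 kcal/mol.

Over 133 counted reactions of the class: a median of -0.8 kcal/mol, -1.0 kcal/mol to -0.5 kcal/mol for four in five.

What to try on a further reaction of the class: take off 0.8 kcal/mol, allow a margin of 0.3 kcal/mol; at least four cases in five stayed inside that.

For this reaction the median correction gives 26.2 kcal/mol, the computed barrier 26.3 kcal/mol: a gap of 0.1 kcal/mol, inside the margin.

How often such an estimate holds was counted on some computed cases of the class; for further cases it may hold less often.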